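What happens, bond by bond, in `COC(=O)[C:5](C#N)=[N+:2]=[N-:6].O=S(=O)(c1ccc(Cl)cc1)[C:9]#[N:8]>>COC(=O)[C@@:5]1(C#N)[N:2]=[N:6][N:8]=[C:9]1S(=O)(=O)c1ccc(Cl)cc1`, and how high is its barrier?

Start with the frontier orbitals, and name the two molecules for them: partner A is `COC(=O)[C:5](C#N)=[N+:2]=[N-:6]`, which bears N2, C5 and N6, and partner B is `[N:8]#[C:9]S(=O)(=O)c1ccc(Cl)cc1`, which bears N8 and C9. Partner A has the HOMO of partner A at -7.4 eV at B3LYP-D3(BJ)/def2-SVP and the LUMO of partner A at -2.9 eV at B3LYP-D3(BJ)/def2-SVP. Partner B has the HOMO of partner B at -7.9 eV at B3LYP-D3(BJ)/def2-SVP and the LUMO of partner B at -2.4 eV at B3LYP-D3(BJ)/def2-SVP. Between the two partners, the gap from the HOMO of partner A to the LUMO of partner B at B3LYP-D3(BJ)/def2-SVP, 5.0 eV, and the gap from the HOMO of partner B to the LUMO of partner A at B3LYP-D3(BJ)/def2-SVP, 5.0 eV, are about the same.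

As drawn, from left to right, this step is a 1,3-dipolar cycloaddition of a diazo compound to a cyano group.

Now the structures. In partner A, C5 carries the ester group and a cyano group and is double-bonded to N2, with N6 at the end of the chain, formally negative beside a formally positive N2. In partner B, C9 carries the sulfonyl group with its chlorophenyl ring and is triple-bonded to N8. Two bonds form, C5-C9 and N6-N8, and the atoms C5, N2, N6, N8 and C9 close a five-membered ring. C5-N2 drops to a single bond and C9-N8 becomes a double bond. C5 ends as a ring carbon bearing both the ester and the cyano group.

How far has each new bond come at the transition state, and which partner gives electrons? The transition state has lengths of 1.94 Å for C5-C9 and 2.24 Å for N6-N8 at the transition state. The finished ring has a C5-C9 distance of 1.51 Å at the product end of the path and an N6-N8 distance of 1.48 Å. To gauge progress, the bond orders are of Wiberg's kind, in the IAO basis and the charges are IAO charges, at B3LYP-D3(BJ)/def2-SVP. C5-C9 has made 49% of its change in bond order at the transition state, and N6-N8 has made 29% of its change in bond order. At the transition state, N6-N8 is less advanced than C5-C9. Among the bonds already present, the calculation leaves C5-N2 with a bond order of 1.09 at the transition state, C9-N8 with a bond order of 2.46 and N2-N6 with a bond order of 2.40. The transition state is early, and the path runs in one stage. As for electrons, partner A has given up 0.19 e of charge at the transition state, and partner B has taken up 0.19 e of charge at the transition state.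

How high is the climb? Unless something else is named, barriers are counted from the separated molecules and given in enthalpy, in the gas phase, at ωB97M-V/def2-TZVP//B3LYP-D3(BJ)/def2-SVP. The calculation finds a barrier of 21.6 kcal/mol above the separated molecules, in enthalpy at ωB97M-V/def2-TZVP//B3LYP-D3(BJ)/def2-SVP in the gas phase.

What does bending each partner into shape cost? The electronic distortion energy of partner A at B3LYP-D3(BJ)/def2-SVP in the gas phase, 29.7 kcal/mol, is larger than that of partner B, 11.5 kcal/mol. The 29.7 kcal/mol of electronic energy to distort partner A, the 11.5 kcal/mol of electronic energy to distort partner B and the electronic interaction energy of -27.6 kcal/mol between them add up to the barrier of 13.6 kcal/mol in electronic energy above the separated molecules at B3LYP-D3(BJ)/def2-SVP in the gas phase.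

Where does the step end? It ends with a reaction energy of -2.6 kcal/mol between the separate, relaxed molecules of the two sides, in enthalpy at ωB97M-V/def2-TZVP//B3LYP-D3(BJ)/def2-SVP in the gas phase.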